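`[F:2][C:1][F:4].CC[C:6]#[C:5]C(=O)OC`

Two fluorine atoms, F2 and F4, sit on the carbene carbon C1, while C5 of the alkyne carries the methyl ester group and C6 carries the ethyl group in `[F:2][C:1][F:4].CC[C:6]#[C:5]C(=O)OC>>CC[C:6]1=[C:5](C(=O)OC)[C@:1]1([F:2])[F:4]`. The step drawn here, read from left to right, is an addition of a singlet carbene to an alkyne (a cyclopropene forms). The carbene `[F:2][C:1][F:4]` is difluorocarbene: C1 has two bonds, to F2 and to F4, and carries no further substituent. The partner `CC[C:6]#[C:5]C(=O)OC` is an internal alkyne with its triple bond between C6 and C5. The carbonyl carbon of the ester is bonded directly to C5, and the single-bonded oxygen of the ester carries a methyl group. The ethyl group is attached to C6 through its methylene carbon. Two bonds form, C1-C5 and C1-C6, and both start from the carbene carbon. C6-C5, a triple bond in the alkyne, is drawn as a double bond in the product `CC[C:6]1=[C:5](C(=O)OC)[C:1]1([F:2])[F:4]`. That product holds a three-membered ring, and C1 in it is bonded to four atoms: C5, C6, F2 and F4. Every barrier is taken from the separated molecules; one level serves throughout, B3LYP-D3(BJ)/def2-SVP, and the energies are electronic; no structure was relaxed in a solvent model: each such model acts on the gas-phase geometries as they are. For this step a barrier of 5.0 kcal/mol in a conductor-like polarizable continuum model of acetonitrile stands beside one of 3.4 kcal/mol in the SMD (solvation model based on density) continuum model of acetonitrile; that makes a shift of -1.6 kcal/mol. In the class as counted, 95 steps, the median shift of the barrier is -1.9 kcal/mol; eight of ten lie between -2.2 kcal/mol and -1.3 kcal/mol; this step, itself counted, lies within that span. Should a further step of the class come up, to get the barrier in the SMD model of acetonitrile, take 1.9 kcal/mol off the one in the conductor-like model of acetonitrile, plus or minus 0.6 kcal/mol, the span's greatest distance from the median; the margin takes up the spread of the shift: how near a continuum model comes to a real solvent is another matter. On the present step 5.0 kcal/mol less 1.9 kcal/mol comes out at 3.1 kcal/mol, while the SMD model of acetonitrile gives 3.4 kcal/mol; the two lie 0.3 kcal/mol apart, inside the margin; with nothing taken off the gap would be 1.6 kcal/mol.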